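How high is the barrier for `CC(C)([N+](=O)[O-])[C:2]#[CH:6].C[B:5](Cl)[Cl:7]>>CC(C)([N+](=O)[O-])/[C:2](=[CH:6]/[B:5](C)Cl)[Cl:7]`, and how far does that number depend on the level of theory?

Start with the bonds that have to be made and broken. C6-B5 forms, C2-Cl7 forms, and B5-Cl7 breaks. Read the labels on the structures: Cl7 leaves boron for C2, the alkyne carbon joined to the carbon that bears two methyl groups and the nitro group. B5 takes the terminal carbon C6 and keeps its methyl group and its other chlorine. The link between C2 and C6 is drawn triple on the left and double on the right. The step drawn here, read from left to right, is a haloboration of an alkyne, boron and the halogen adding to one side over four centres.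

Now the geometries. The saddle point and the minima on both sides were optimised at B3LYP-D3(BJ)/def2-SVP, and every other level in this answer is a single point on those geometries. So your question splits in three. Which way does each other level shift the barrier, and by how much? What barrier does each level then give? What reaction energy belongs to each level?

The level is B3LYP-D3(BJ)/def2-SVP in the gas phase, the energies are given in electronic energy and a barrier is counted from the separated molecules, unless something else is named.

Take the shifts in turn. Keep the functional and swap the basis set: in electronic energy in the gas phase, the change from B3LYP-D3(BJ)/def2-SVP to B3LYP-D3(BJ)/def2-TZVP//B3LYP-D3(BJ)/def2-SVP raises the barrier, counted from the separated molecules, by 4.0 kcal/mol. Now keep the basis set and swap the functional: in electronic energy in the gas phase, the change from B3LYP-D3(BJ)/def2-SVP to PBE0-D3(BJ)/def2-SVP//B3LYP-D3(BJ)/def2-SVP lowers the barrier, counted from the separated molecules, by 3.0 kcal/mol. Swap both names at once and you reach the remaining level: in electronic energy in the gas phase, the change from B3LYP-D3(BJ)/def2-SVP to ωB97M-V/def2-TZVP//B3LYP-D3(BJ)/def2-SVP raises the barrier, counted from the separated molecules, by 4.5 kcal/mol.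

Next come the barriers themselves, beginning from the geometry's own level. The calculation assigns this step a barrier of 11.8 kcal/mol in electronic energy above the separated molecules at B3LYP-D3(BJ)/def2-SVP in the gas phase. With the basis set swapped, the step carries a barrier of 15.8 kcal/mol in electronic energy above the separated molecules at B3LYP-D3(BJ)/def2-TZVP//B3LYP-D3(BJ)/def2-SVP in the gas phase. With the functional swapped, the saddle point stands at a barrier of 8.8 kcal/mol in electronic energy above the separated molecules at PBE0-D3(BJ)/def2-SVP//B3LYP-D3(BJ)/def2-SVP in the gas phase. The remaining level gives a barrier of 16.3 kcal/mol in electronic energy above the separated molecules at ωB97M-V/def2-TZVP//B3LYP-D3(BJ)/def2-SVP in the gas phase.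

Now the reaction energies, in the same order of levels. Going from `C#CC(C)(C)[N+](=O)[O-]` and `CB(Cl)Cl` to `CB(Cl)/C=C(\Cl)C(C)(C)[N+](=O)[O-]`, the step has a reaction energy that comes to -21.5 kcal/mol in electronic energy between the separate, relaxed molecules of the two sides at B3LYP-D3(BJ)/def2-SVP in the gas phase. With the basis set swapped, the step shows a reaction energy that comes to -17.8 kcal/mol in electronic energy between the separate, relaxed molecules of the two sides at B3LYP-D3(BJ)/def2-TZVP//B3LYP-D3(BJ)/def2-SVP in the gas phase. With the functional swapped, the figure is a reaction energy that comes to -24.8 kcal/mol in electronic energy between the separate, relaxed molecules of the two sides at PBE0-D3(BJ)/def2-SVP//B3LYP-D3(BJ)/def2-SVP in the gas phase. The remaining level has a reaction energy that comes to -17.9 kcal/mol in electronic energy between the separate, relaxed molecules of the two sides at ωB97M-V/def2-TZVP//B3LYP-D3(BJ)/def2-SVP in the gas phase.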